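Question: in the step below, how far have the two new bonds come at the transition state, and how high is the barrier? The step as drawn is `C[c:8]1[cH:5][cH:6]oc(=O)[cH:2]1.CO[C:4]#[C:7]C>>CO[C:4]1=[C:7](C)[C@H:2]2C(=O)O[C@@H:6]1[CH:5]=[C:8]2C`. As drawn, from left to right, this step is a Diels-Alder reaction of a 2-pyrone with an alkyne. Partner A is `C[c:8]1[cH:5][cH:6]oc(=O)[cH:2]1`, which bears C2, C5, C6 and C8, and partner B is `C[C:7]#[C:4]OC`, which bears C4 and C7.

Partner A is a six-membered ring holding one oxygen atom and a carbonyl group. In it, C2 stands beside the carbonyl carbon, C6 stands beside the ring oxygen, and C8 carries a methyl group. In partner B, C4 carries a methoxy group and C7 carries a methyl group. The drawing shows two bonds forming, C2-C7 and C6-C4, and no bond breaking. On the right, C2 and C6 are joined by three bridges: the ester group, C8 with C5, and C7 with C4. C8-C5 rises to a double bond, while C2-C8 and C5-C6 each drop to a single bond. C7-C4, a triple bond on the left, is a double bond on the right.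

How long are the two new bonds at the transition state, how far has each come, and where does that point lie between the two ends? By bond order is meant the Wiberg bond order in the IAO basis, by charge the IAO charge, at B3LYP-D3(BJ)/def2-SVP. The saddle point shows C2-C7 at 2.47 Å and C6-C4 at 2.07 Å at the transition state, with a single imaginary frequency of 501i cm-1. Turning to bond orders, the bond order of C2-C7 at the transition state, 0.24, is smaller than that of C6-C4, 0.39. Within partner A, the same structure has a bond order of 1.40 for C8-C5 at the transition state, a bond order of 1.41 for C2-C8 and a bond order of 1.35 for C5-C6. Partner B has a bond order of 2.28 for C7-C4. C2-C7 has made 25% of its change in bond order, and C6-C4 has made 40% of its change in bond order. On average the two forming bonds stand at 32% of their change in bond order, and this is an early transition state. The pair of new bonds has a synchronicity of 0.77 at the transition state. Along the path the bonds change in one stage.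

How high is the barrier? The setting, unless another is named: enthalpy, ωB97M-V/def2-TZVP//B3LYP-D3(BJ)/def2-SVP, the gas phase, with a barrier measured from the separated molecules. The step faces a barrier that comes to 23.4 kcal/mol in enthalpy above the separated molecules at ωB97M-V/def2-TZVP//B3LYP-D3(BJ)/def2-SVP in the gas phase. What does it cost to bend each partner into shape? The electronic distortion energy of partner A at B3LYP-D3(BJ)/def2-SVP in the gas phase, 20.0 kcal/mol, is larger than that of partner B, 16.1 kcal/mol. Against this cost stands an electronic interaction energy of -17.0 kcal/mol between the two distorted partners at the transition state at B3LYP-D3(BJ)/def2-SVP in the gas phase. Where does the step end? It ends with a reaction energy that comes to -41.9 kcal/mol in enthalpy between the separate, relaxed molecules of the two sides at ωB97M-V/def2-TZVP//B3LYP-D3(BJ)/def2-SVP in the gas phase.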